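Study notes on one step, to reread later: `Cn1cc[n:6]c1.C=CC[CH2:3][Cl:8]>>C=CC[CH2:3][n+:6]1ccn(C)c1.[Cl-:8]`. On seeing the structures, the forecaster thought that charge separation would be created along the path. The step drawn here, read from left to right, is a Menshutkin-type alkylation of an azine or azole at nitrogen by an alkyl halide. Partner A is `Cn1cc[n:6]c1`, which bears N6, and partner B is `C=CC[CH2:3][Cl:8]`, which bears C3 and Cl8.

Reading the drawing first. Partner A is a five-membered ring with two nitrogens, and one of them carries a methyl group. The other one is N6. Partner B is an open chain with Cl8 on its end carbon C3 and a terminal double bond at the opposite end. N6-C3 forms, C3-Cl8 breaks, and the two products are a ring with a formal positive charge and a free chloride ion.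

Now the forecast, from structures alone. The forecaster reasoned that the polar medium would make this charge separation feasible. It thought the transition state would still cost energy above the neutral encounter complex. The forecaster judged N6 a moderately strong neutral nucleophile. It reasoned that the lone pair on N6 should attack well. The forecaster argued that the double bond would give C3 no conjugative help at the transition state. The chain was thought to behave much like a simple saturated one. The forecaster judged chloride an ordinary leaving group. From these points it reasoned its way to one figure for the barrier. At the saddle point the forecaster expected C3-Cl8 to be stretched clearly past its normal length. It expected N6-C3 to be still long but within bonding reach. It reasoned that the loss of bond order at C3-Cl8 should roughly balance the gain at N6-C3, and that the transition state should therefore be central.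

Now the calculation. The saddle point carries a single imaginary frequency of 428i cm-1, and the path has a single stage.

Start with N6-C3. The optimised saddle point has N6-C3 at 2.25 Å at the transition state, set against N6-C3 at 1.47 Å at the product end of the path. The blind forecast of 2.05 Å for N6-C3 at the transition state turned out 0.20 Å too short.

Then C3-Cl8. The path opens with C3-Cl8 at 1.84 Å at the reactant end of the path, and the saddle point has C3-Cl8 at 2.33 Å at the transition state. The forecast of 2.35 Å for C3-Cl8 turned out 0.02 Å too long, which counts as a hit.

How high is the saddle point? Energies need their convention first: the level is M06-2X/def2-TZVP//B3LYP-D3(BJ)/ma-def2-SVP (with p functions on hydrogen) in a conductor-like polarizable continuum model of acetonitrile, the energies are given in electronic energy and a barrier is counted from the complex of the two partners, unless something else is named; the geometries were optimised in that medium too. Level after level on the same structures (the saddle point and the minima on both sides, from B3LYP-D3(BJ)/ma-def2-SVP (with p functions on hydrogen)), the barrier in electronic energy above the complex of the two partners in a conductor-like polarizable continuum model of acetonitrile reads 17.6 kcal/mol at B3LYP-D3(BJ)/ma-def2-SVP (with p functions on hydrogen), 19.4 kcal/mol at B3LYP-D3(BJ)/def2-TZVP, 22.5 kcal/mol at PBE0-D3(BJ)/def2-TZVP, 24.3 kcal/mol at ωB97X-D/def2-TZVP and 24.4 kcal/mol at M06-2X/def2-TZVP. The blind forecast of 23.0 kcal/mol for the barrier in electronic energy above the complex of the two partners at M06-2X/def2-TZVP//B3LYP-D3(BJ)/ma-def2-SVP (with p functions on hydrogen) in a conductor-like polarizable continuum model of acetonitrile turned out 1.4 kcal/mol too low, which counts as a hit. Beyond the saddle point the path ends in a reaction energy that comes to -20.7 kcal/mol in electronic energy between the minima at the two ends of the path at M06-2X/def2-TZVP//B3LYP-D3(BJ)/ma-def2-SVP (with p functions on hydrogen) in a conductor-like polarizable continuum model of acetonitrile.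

Which partner pays for reaching the saddle point? The electronic distortion energy of partner B at B3LYP-D3(BJ)/ma-def2-SVP (with p functions on hydrogen) in a conductor-like polarizable continuum model of acetonitrile, 21.6 kcal/mol, is larger than that of partner A, 0.2 kcal/mol. The same structures give an electronic interaction energy of -8.4 kcal/mol between the two distorted partners at the transition state at B3LYP-D3(BJ)/ma-def2-SVP (with p functions on hydrogen) in a conductor-like polarizable continuum model of acetonitrile.

Next, the orbitals of the two separate partners. Here the gap from the HOMO of partner B to the LUMO of partner A at B3LYP-D3(BJ)/ma-def2-SVP (with p functions on hydrogen), 7.4 eV, is larger than the gap from the HOMO of partner A to the LUMO of partner B at B3LYP-D3(BJ)/ma-def2-SVP (with p functions on hydrogen), 6.3 eV.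

On to the electrons and the bonds. The bond orders are of Wiberg's kind, in the IAO basis and the charges are IAO charges, at B3LYP-D3(BJ)/ma-def2-SVP (with p functions on hydrogen). Partner A has given up 0.21 e of charge at the transition state, and partner B has taken up 0.21 e of charge at the transition state. The leaving atom runs from Cl8 with a charge of -0.19 e at the reactant end of the path to Cl8 with a charge of -0.64 e at the transition state. The attacking atom runs from N6 with a charge of -0.41 e at the reactant end of the path to N6 with a charge of -0.28 e at the transition state.

Last question for these notes: how far have the two bonds come at the saddle point? The structure there has a bond order of 0.28 for N6-C3 and a bond order of 0.48 for C3-Cl8. N6-C3 has made 29% of its change in bond order, and C3-Cl8 has made 49% of its change in bond order. The loss at C3-Cl8 thus runs ahead of the gain at N6-C3, whereas the forecaster had expected a rough balance. On average the two forming and breaking bonds stand at 39% of their change in bond order. The blind forecast that the transition state would be central does not hold: this is an early transition state.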